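Study note on `C[N:9]([O:7][CH:4](C)C)[C:3](=O)O>>C[N+:9]([O-:7])([C:3](=O)O)[CH:4](C)C`: as drawn, C4 is the central carbon of an isopropyl group, with two methyl groups and one hydrogen on it, and N9 carries a methyl group and C3, the carbon of a carboxylic acid group. In this step a carbon-nitrogen bond forms and a carbon-oxygen bond breaks; the steps of its class, steps that start from one molecule, taken from two public data sets and computed anew, all share this pattern of bonds between the same elements. In the steps of one class the same bonds change and the same ones share an atom; the members have at most 10 non-hydrogen atoms. The reactant is one neutral open-chain molecule, a carbamic acid with an isopropoxy group on its nitrogen. C3 has a double bond to one oxygen and a single bond to a hydroxyl oxygen. Neither of those two oxygens is O7: O7 stands between N9 and C4, and those two atoms are its only neighbours. N9 starts with three single bonds and no formal charge. The drawn change is at C4: C4-O7 breaks and the new bond C4-N9 forms. New in the product: N9 bears four groups, namely the isopropyl group through C4, the methyl group, C3 and O7, and it carries a formal positive charge. O7 now has N9 as its only neighbour and carries a formal negative charge. The product is an amine oxide, with a net charge of zero. Both barriers count from the minimum at the reactant end of the path, at B3LYP-D3(BJ)/def2-SVP in the gas phase, with geometries and harmonic frequencies of that level; in this class one molecule passes through the saddle point. Vibrations keep half a quantum each even at absolute zero: the zero-point energy; its change on the way to the saddle point goes into the barrier. This step's barrier: 78.3 kcal/mol in electronic energy, 76.2 kcal/mol with zero-point energy; the correction is -2.1 kcal/mol. In the 111 steps counted for this class the median correction is -1.9 kcal/mol, four in five from -2.2 kcal/mol to -1.4 kcal/mol; this step's correction lies inside that range. On a further step of the class take 1.9 kcal/mol off the electronic barrier and keep a margin of 0.5 kcal/mol: that held in at least four of five counted steps. 78.3 kcal/mol less 1.9 kcal/mol leaves 76.4 kcal/mol; computed: 76.2 kcal/mol; the gap, 0.2 kcal/mol, lies inside the margin.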